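Let us write the step on the board and look at it for a while: `C[B:3](C)[C@H:9]1[CH:7]=[CH:8][CH:2]=[C:5]1c1ccc(Br)cc1>>C[B:3](C)[C@@:5]1(c2ccc(Br)cc2)[CH:9]=[CH:7][CH:8]=[CH:2]1`.

The forecaster pictured a single cyclic transition state with boron over the C9-C5 edge. It reasoned that boron would be partly bonded to both carbons there.

The step drawn here, read from left to right, is a [1,5]-sigmatropic shift of a boryl group around a cyclopentadiene ring.

Let us read the drawing for ourselves. The ring has five members: C9, C7, C8, C2 and C5. On the left, B3 carries two methyl groups and is bonded to C9, which also carries a hydrogen. The double bonds of the ring are C8-C7 and C5-C2, and C5 carries the para-bromophenyl group. On the right, B3 is bonded to C5, which holds the aryl ring as well, and the double bonds of the ring are C9-C7 and C2-C8. So B3-C5 forms and B3-C9 breaks. C9-C7 rises to a double bond, C2-C8 rises to a double bond, C8-C7 drops to a single bond and C5-C2 drops to a single bond.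

What would set the height of the climb? The forecaster reasoned that the empty p orbital on boron could overlap with the pi system of the diene during the exchange. It concluded that a boryl group should migrate over a smaller barrier than a hydrogen or an alkyl group would in a shift of the same topology.

Then there is C5 to think about. The aryl ring should be conjugated with the diene on the left. That conjugation should be gone on the right, where C5 would be a quaternary saturated carbon. The forecaster inferred that the product should lie above the reactant. It also judged that the barrier should stand a little above that of the unsubstituted ring.

What would the saddle point look like? Both partial bonds to boron should be clearly elongated beyond a normal boron-carbon single bond. The forecaster expected boron to stand closer to C5 than to C9. It concluded that the transition state would still be essentially central.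

We take the energies now, under this convention: energies are given in electronic energy at ωB97M-V/def2-TZVP//B3LYP-D3(BJ)/def2-SVP in the gas phase, unless something else is named, and a barrier is counted from the minimum at the reactant end of the path. The path between the two minima crosses a saddle point with a single imaginary frequency of 239i cm-1. Of the stretching of the two forming and breaking bonds in the imaginary mode, B3-C5 makes up 31%. Of the stretching of the two forming and breaking bonds in the imaginary mode, B3-C9 makes up 69%.

The balance of the step comes out as a reaction energy of 5.8 kcal/mol in electronic energy between the minima at the two ends of the path at ωB97M-V/def2-TZVP//B3LYP-D3(BJ)/def2-SVP in the gas phase.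

How far does the surrounding medium move the climb? Going from the gas phase to the SMD (solvation model based on density) continuum model of toluene at B3LYP-D3(BJ)/def2-SVP, in electronic energy, moves the barrier, counted from the reactant at its lowest located minimum, by 0.3 kcal/mol, which counts as about the same. Going from the gas phase to the SMD (solvation model based on density) continuum model of acetonitrile at B3LYP-D3(BJ)/def2-SVP, in electronic energy, moves the barrier, counted from the reactant at its lowest located minimum, by 0.4 kcal/mol, which counts as about the same.

Now the height of the climb across the methods. With the saddle point and the minima on both sides kept as optimised at B3LYP-D3(BJ)/def2-SVP, the barrier in electronic energy above the minimum at the reactant end of the path in the gas phase comes to 9.7 kcal/mol at B3LYP-D3(BJ)/def2-SVP, 6.8 kcal/mol at M06-2X/6-31G(d), 6.9 kcal/mol at PBE0-D3(BJ)/def2-SVP, 8.1 kcal/mol at ωB97X-D/def2-SVP and 7.5 kcal/mol at ωB97M-V/def2-TZVP. The blind forecast of 16.0 kcal/mol for the barrier in electronic energy above the minimum at the reactant end of the path at ωB97M-V/def2-TZVP//B3LYP-D3(BJ)/def2-SVP in the gas phase was 8.5 kcal/mol too high.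

We come back to the board and to the two bonds at boron. For the breaking bond, the optimised structures have B3-C9 measuring 1.61 Å at the reactant end of the path and B3-C9 measuring 1.87 Å at the transition state. The forecast of 1.98 Å for B3-C9 was 0.11 Å too long, which counts as a hit.

The forming bond shows B3-C5 measuring 1.64 Å at the product end of the path, set against B3-C5 measuring 1.76 Å at the transition state. The forecast of 1.92 Å for B3-C5 was 0.16 Å too long.

A convention for the bonds comes next: charges are IAO charges and bond orders are Wiberg bond orders in the IAO basis, at B3LYP-D3(BJ)/def2-SVP. At the saddle point the two bonds to boron carry a B3-C5 bond order of 0.57 at the transition state and a B3-C9 bond order of 0.44. Around the ring we read a C9-C7 bond order of 1.37 and a C2-C8 bond order of 1.52. Beside them stand a C5-C2 bond order of 1.19 and a C8-C7 bond order of 1.37.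

Let us put the two bonds at boron on a common scale. B3-C5 has covered 70% of the way to its product bond order. B3-C9 has covered 62% of the way to its product bond order. On average the two forming and breaking bonds stand at 66% of their change in bond order. The blind forecast that the transition state would be central does not hold: this is a late transition state.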